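Frontier orbital energies open the reading of the step `CC(C)/[CH:2]=[S+:7]/[O-:4].FC(F)C[C:5]#[CH:8]>>CC(C)[C@@H:2]1[S:7][O:4][CH:8]=[C:5]1CC(F)F`, in which partner A is `CC(C)/[CH:2]=[S+:7]/[O-:4]`, which bears C2, O4 and S7, and partner B is `[CH:8]#[C:5]CC(F)F`, which bears C5 and C8. Throughout, energies are given in electronic energy at ωB97M-V/def2-TZVP//B3LYP-D3(BJ)/def2-SVP in the gas phase and a barrier is counted from the complex of the two partners, unless something else is named. The calculation places the HOMO of partner A at -6.7 eV at B3LYP-D3(BJ)/def2-SVP and the LUMO of partner A at -1.9 eV at B3LYP-D3(BJ)/def2-SVP. Partner B has the HOMO of partner B at -7.8 eV at B3LYP-D3(BJ)/def2-SVP and the LUMO of partner B at 0.7 eV at B3LYP-D3(BJ)/def2-SVP. Which pairing of an occupied with an empty orbital lies closest? The gap from the HOMO of partner B to the LUMO of partner A at B3LYP-D3(BJ)/def2-SVP, 5.9 eV, is smaller than the gap from the HOMO of partner A to the LUMO of partner B at B3LYP-D3(BJ)/def2-SVP, 7.3 eV.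

The step drawn here, read from left to right, is a 1,3-dipolar cycloaddition of a sulfine (a thiocarbonyl oxide) to an alkyne. This sulfine has two forms, and this step starts from the one with the larger group on carbon across from the oxygen; its barrier and reaction energy count from that form alone.

The drawn structures show what has to happen. C2 carries the isopropyl group and is joined to S7, which bears O4. C5 carries the difluoroethyl group, and C8 is the hydrogen-bearing end of the alkyne. Two bonds form, C2-C5 and O4-C8. The product is a five-membered ring of three carbons, sulfur and oxygen. C2-S7 drops to a single bond, and C5-C8 is drawn triple on the left and double on the right. Do the two new bonds advance evenly, and how far has each come at the saddle point?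

The optimised saddle point, with a single imaginary frequency of 436i cm-1, has 2.27 Å for C2-C5 and 2.09 Å for O4-C8 at the transition state. The ring-closed structure has C2-C5 measuring 1.52 Å at the product end of the path and O4-C8 measuring 1.35 Å. For the question of progress, the charges are IAO charges and the bond orders are of Wiberg's kind, in the IAO basis, at B3LYP-D3(BJ)/def2-SVP. The bond order of C2-C5 at the transition state, 0.32, and that of O4-C8, 0.33, are about the same. The bonds already present stand at C2-S7 with a bond order of 1.36 at the transition state, C5-C8 with a bond order of 2.48 and S7-O4 with a bond order of 1.15. At the transition state, C2-C5 and O4-C8 are about equally far along. On average the two forming bonds stand at 30% of their change in bond order at the transition state, and the transition state is early. Following the whole path, along the path C2-C5 and O4-C8 change together, and along the path the bonds change in one stage.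

How high is the climb to this point? The calculation arrives at a barrier of 26.2 kcal/mol at ωB97M-V/def2-TZVP//B3LYP-D3(BJ)/def2-SVP in the gas phase, in electronic energy, above the complex of the two partners. What does it cost to bend each partner into shape? The electronic distortion energy of partner B at B3LYP-D3(BJ)/def2-SVP in the gas phase, 10.3 kcal/mol, is smaller than that of partner A, 12.1 kcal/mol. Opposite this cost stands an electronic interaction energy of -10.6 kcal/mol between the two distorted partners at the transition state at B3LYP-D3(BJ)/def2-SVP in the gas phase. Where does the step end? The path closes with a -48.6 kcal/mol reaction energy at ωB97M-V/def2-TZVP//B3LYP-D3(BJ)/def2-SVP in the gas phase, in electronic energy, between the minima at the two ends of the path.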